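`[NH:9]=[NH:3].c1coc([C:2]#[CH:7])c1`

H9-C7 and H3-C2 have to be made and H9-N9 and N3-H3 have to be broken: each of two hydrogens leaves a nitrogen of one molecule for a carbon of the other. In the same step, C7-C2 drops to a double bond and N9-N3 rises to a triple bond. The whole change, with every reacting atom labelled, is `[NH:9]=[NH:3].c1coc([C:2]#[CH:7])c1>>c1coc([CH:2]=[CH2:7])c1.[N:9]#[N:3]`.

The hydrogen source is diimide, `N=N`, labelled `[NH:9]=[NH:3]`. It has two nitrogens, and each carries one hydrogen: H9 stands on N9 and H3 on N3. The molecule that takes up the hydrogens is an ethynylfuran, `C#Cc1ccco1`, labelled `c1coc([C:2]#[CH:7])c1`. Its five-membered ring holds four carbons and one oxygen. The ethynyl group is attached to the ring carbon next to the ring oxygen. Within that group, C2 is the inner carbon: it is bonded to the ring and carries no hydrogen. C7 is the outer carbon and carries one hydrogen. The furan ring is thus the one group on the reacting carbons, and it stands on C2; C7 bears hydrogen alone.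

The products are a vinylfuran, `C=Cc1ccco1`, labelled `c1coc([CH:2]=[CH2:7])c1`, and dinitrogen, `N#N`, labelled `[N:9]#[N:3]`. In the vinylfuran the ring is drawn unchanged and stays attached to C2 through the same ring carbon. C2 now carries the former H3 beside the ring. C7 has become a methylene end, with the former H9 and the hydrogen it had in the reactant. H9 and H3, which began on neighbouring nitrogens, thus end on neighbouring carbons of the vinyl group. N9 and N3 leave with no hydrogen, as a separate molecule. No atom in any of the four species carries a formal charge as drawn.

A card of this reaction's class is counted over 43 reactions that we have computed ourselves, each with a path that joins its two ends; each is, as drawn, a diimide reduction of an alkyne; all of them pair diimide in its cis form with ethyne or another terminal alkyne. At ωB97M-V/def2-TZVP//B3LYP-D3(BJ)/def2-SVP in the gas phase, all energies are electronic; a barrier counts from the separated molecules. From 2.1 kcal/mol to 3.9 kcal/mol run the middle eight tenths of the card's barriers; the median of all is 3.4 kcal/mol. With each member left out in turn, the median of the others misses its barrier by 0.6 kcal/mol on the mean and comes within two kcal/mol for 95% of them. Made without this reaction, the estimate is 3.4 kcal/mol. Calculated, the barrier is 2.1 kcal/mol. This barrier lies at the lower edge of the span in which eight of ten of the card's barriers lie. At 1.3 kcal/mol too high, the estimate's miss is larger than the card's mean error of 0.6 kcal/mol. At the saddle point, for H9-C7 eight of ten of the card's reactions have 1.67 Å to 1.75 Å, the card estimates 1.72 Å, and the calculation gives 1.72 Å; for H3-C2 eight of ten of the card's reactions have 1.72 Å to 1.78 Å, the card estimates 1.75 Å, and the calculation gives 1.81 Å; for H9-N9 eight of ten of the card's reactions have 1.11 Å to 1.13 Å, the card estimates 1.11 Å, and the calculation gives 1.11 Å; for N3-H3 eight of ten of the card's reactions have 1.10 Å to 1.11 Å, the card estimates 1.11 Å, and the calculation gives 1.10 Å. The saddle point is early, judged by how far the bond changes have come.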